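In `C[N+:5](C)([CH2:2][CH3:9])[CH-:6][c:7]1ccc(C#N)cc1>>[CH2:9]=[CH2:2].C[N:5](C)[CH2:6][c:7]1ccc(C#N)cc1`, one bond has to be made, H9-C6, and two have to be broken, H9-C9 and C2-N5. As drawn, from left to right, this step is an alpha',beta elimination of a free ammonium ylide over five centres, the ylide carbon taking the beta hydrogen, giving an alkene and a tertiary amine. The reactant `[CH3:9][CH2:2][N+:5](C)(C)[CH-:6][c:7]1ccc(C#N)cc1` is a neutral molecule with two formal charges on neighbouring atoms: N5 bears the positive charge and C6 the negative one. Four carbon substituents stand on N5: two methyl groups, an ethyl group attached through C2, and C6. Within the ethyl group, C2 is a methylene carbon and C9 is the methyl end, with H9 as one of its three hydrogens. C6 bears one hydrogen and an aromatic six-membered ring, attached at C7, with a cyano group at the position para to C7. In the step, H9 passes from C9 to C6, C2 leaves N5, and C2-C9 rises to a double bond. One product, `[CH2:9]=[CH2:2]`, is ethene, in which C2 and C9 each carry two hydrogens. The other product, `C[N:5](C)[CH2:6][c:7]1ccc(C#N)cc1`, is the tertiary amine, with N5 bearing the two methyl groups and C6. In this amine, N5 and C6 carry no formal charge, and C6 is a benzylic methylene carbon with the former H9 as one of its two hydrogens. Only the level of the energy changes: the geometries are those of B3LYP-D3(BJ)/def2-SVP; the energies are electronic, in the gas phase; by reaction energy is meant the difference between the separate, relaxed molecules of the two sides. At B3LYP/def2-SVP this step's reaction energy is -27.8 kcal/mol; at B3LYP-D3(BJ)/def2-SVP it is -20.1 kcal/mol; the shift is +7.7 kcal/mol. Among the 34 steps counted for this class, the shift has its median at +7.7 kcal/mol; +6.8 kcal/mol to +7.9 kcal/mol holds eight of ten; this step, one of those counted, lies inside that span. With a further step of this class in hand, add 7.7 kcal/mol to the value at B3LYP/def2-SVP, and the result estimates its reaction energy at B3LYP-D3(BJ)/def2-SVP; the margin is 0.9 kcal/mol, that span's farthest reach from its median; that margin is on the change of level alone. Worked on this step, -27.8 kcal/mol plus 7.7 kcal/mol makes -20.1 kcal/mol: the value at B3LYP-D3(BJ)/def2-SVP, to the tenth.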